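In the reactant `CC(C)c1cccc(-[n:5]2[n:3][n:8][c:2](C)[n:4]2)c1`, C2 carries a methyl group and N5 carries the aryl ring, which bears an isopropyl group. The reactant holds a ring of five atoms, four of them nitrogen and one carbon. Going round it, N5 is joined to N3, N3 to N8, N8 to C2, C2 to N4, and N4 back to N5. The step as drawn is `CC(C)c1cccc(-[n:5]2[n:3][n:8][c:2](C)[n:4]2)c1>>CC(C)c1cccc([N-:5][N+:4]#[C:2]C)c1.[N:8]#[N:3]`. The step drawn here, read from left to right, is a loss of dinitrogen from a 2,5-disubstituted tetrazole to a nitrile imine. Two bonds break: C2-N8 and N5-N3. N3 and N8 are the two atoms of `[N:8]#[N:3]`, and N5, N4 and C2 stand in `C[C:2]#[N+:4][N-:5]c1cccc(C(C)C)c1`. N3-N8 is drawn as a triple bond on the right-hand side, and so is C2-N4.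

The forecaster reasoned that the ring would give up its stabilisation and that the nitrile imine would be costly, with dinitrogen paying back only part of that cost. It expected the fragmentation to be uphill in electronic energy, so the transition state should sit late with both breaking bonds already long. C2-N8 was expected to stretch first, since the methyl group on C2 should relieve electron demand and C2 should move toward a linear geometry. N5-N3 should break later, held tightly by the emerging dinitrogen. The forecaster concluded that a single transition state would carry both changes with no intermediate. The forecaster inferred the barrier from the lost ring stabilisation and the uphill energy balance.

What follows is electronic energy at B3LYP-D3(BJ)/def2-SVP in the gas phase wherever nothing else is named, with each barrier counted from the minimum at the reactant end of the path. Bond orders are Wiberg bond orders in the IAO basis. The bonds to look at along the path are C2-N8 and N5-N3. In the calculation, at 3% of the stretch of the path in which the bonds change the electronic energy at B3LYP-D3(BJ)/def2-SVP in the gas phase is 11.9 kcal/mol above the minimum at the reactant end of the path, with C2-N8 at 1.37 Å (bond order 1.27), N5-N3 at 1.46 Å (1.14).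

Do C2-N8 and N5-N3 change together, or one after the other? The blind forecast that C2-N8 would change before N5-N3 along the path does not hold: along the path N5-N3 changes before C2-N8. N5-N3 reaches half of its change at 31% of the stretch of the path in which the bonds change, and C2-N8 reaches half of its change at 54% of that stretch.

Where does the transition state lie? The transition state comes at 59% of that stretch. The blind forecast that the transition state would be late holds: judged by how far the bond changes have come at the transition state, 68% on average (under 40% early, over 60% late), the transition state is late; the per cent of the stretch says where it lies on the way, which is another measure. As to the shape of the path, the blind forecast that the path would run in one stage holds: the path runs in one stage.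

How high is the climb? The calculation gives a barrier in electronic energy above the minimum at the reactant end of the path at ωB97M-V/def2-TZVP//B3LYP-D3(BJ)/def2-SVP in the gas phase that comes to 47.1 kcal/mol. Beside it stands a barrier in electronic energy above the minimum at the reactant end of the path at B3LYP-D3(BJ)/def2-SVP in the gas phase that comes to 39.6 kcal/mol. The blind forecast of 40.0 kcal/mol for the barrier in electronic energy above the minimum at the reactant end of the path at B3LYP-D3(BJ)/def2-SVP in the gas phase came out 0.4 kcal/mol too high, which counts as a hit.

Now C2-N8 and N5-N3 once more. At 75% of the stretch of the path in which the bonds change the electronic energy at B3LYP-D3(BJ)/def2-SVP in the gas phase is 35.3 kcal/mol above the minimum at the reactant end of the path, with C2-N8 at 2.07 Å (bond order 0.23), N5-N3 at 2.30 Å (0.17). The point at 75% of that stretch is not the path's end: its energy stands 16.4 kcal/mol above the minimum at the product end of the path. The step carries an 18.9 kcal/mol reaction energy in electronic energy between the minima at the two ends of the path at B3LYP-D3(BJ)/def2-SVP in the gas phase.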